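What happens to the bonds along the path of `COCC[S:5]C.C/C=C/[CH2:7][Cl:1]>>C/C=C/[CH2:7][S@+:5](C)CCOC.[Cl-:1]`, and how high is the barrier?

S5 carries a methyl group and a methoxyethyl arm, a two-carbon chain that ends in a methoxy group. C7 is a methylene carbon that bears Cl1 and stands next to a carbon-carbon double bond, whose far end carries a methyl group. Both partners are neutral as drawn. On the product side S5 has three carbon neighbours and a formal positive charge, and Cl1 is a chloride anion. The step drawn here, read from left to right, is a bimolecular alkylation of a sulfide by an alkyl halide to a sulfonium salt. Two bonds change: S5-C7 forms and C7-Cl1 breaks.

From the structures one would expect the step to run as one continuous stage. The forecaster reasoned that the forming and the breaking bond would change in the same transition state, with no hidden intermediate between the complex and the ion pair. The forecaster argued that positive charge developing at C7 would spread into the adjacent double bond. That allylic help should let Cl1 go a bit before S5 arrives, so the rupture of C7-Cl1 was expected to run ahead of the formation of S5-C7. With a nucleophile of middling strength at S5, the transition state would lie somewhat past the midpoint and count as late. Two neutral partners would have to separate into a sulfonium ion and a chloride ion, and the forecaster reasoned that this separation would cost energy in spite of the allylic help.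

Now the calculation. Energies are given in electronic energy at B3LYP-D3(BJ)/ma-def2-SVP (with p functions on hydrogen) in a conductor-like polarizable continuum model of acetonitrile, unless something else is named, and a barrier is counted from the complex of the two partners; the geometries were optimised in that medium too. Charges are IAO charges and bond orders are Wiberg bond orders in the IAO basis.

For the pair S5-C7 and C7-Cl1, 4% into the stretch of the path in which the bonds change, the electronic energy at B3LYP-D3(BJ)/ma-def2-SVP (with p functions on hydrogen) in a conductor-like polarizable continuum model of acetonitrile stands at 2.9 kcal/mol above the complex of the two partners; S5-C7 is 3.14 Å long (bond order 0.03), C7-Cl1 is 1.99 Å long (0.80).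

Where does the transition state lie? The transition state lies at 42% of the stretch of the path in which the bonds change. The blind forecast that the transition state would be late does not hold: the two forming and breaking bonds have made 44% of their change in bond order at the transition state, on average: by that measure (under 40% early, over 60% late) it is central; where it lies on the way, in per cent of the stretch, is another measure.

How high is that point? The calculation gives a barrier of 19.1 kcal/mol in electronic energy above the complex of the two partners at ωB97M-V/def2-TZVP//B3LYP-D3(BJ)/ma-def2-SVP (with p functions on hydrogen) in a conductor-like polarizable continuum model of acetonitrile. The path's own profile shows a barrier of 8.7 kcal/mol in electronic energy above the complex of the two partners at B3LYP-D3(BJ)/ma-def2-SVP (with p functions on hydrogen) in a conductor-like polarizable continuum model of acetonitrile. The blind forecast of 22.0 kcal/mol for the barrier in electronic energy above the complex of the two partners at B3LYP-D3(BJ)/ma-def2-SVP (with p functions on hydrogen) in a conductor-like polarizable continuum model of acetonitrile lies 13.3 kcal/mol over the calculated value.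

Do S5-C7 and C7-Cl1 change at the same time or one after the other? At the transition state, C7-Cl1 is further along than S5-C7. C7-Cl1 reaches half of its change at 32% of the stretch of the path in which the bonds change, and S5-C7 reaches half of its change at 65% of that stretch. On the sequence, the blind forecast that C7-Cl1 would change before S5-C7 along the path holds: along the path C7-Cl1 changes before S5-C7.

As for the overall shape of the profile, the forecast that the path would run in one stage does not hold: the path runs in two stages through a single transition state, with no minimum between them.

Around C7, 97% into the stretch of the path in which the bonds change, the electronic energy at B3LYP-D3(BJ)/ma-def2-SVP (with p functions on hydrogen) in a conductor-like polarizable continuum model of acetonitrile stands at 2.1 kcal/mol below the complex of the two partners; S5-C7 is 2.03 Å long (bond order 0.81), C7-Cl1 is 3.13 Å long (0.03).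

The point at 97% of that stretch is not the path's end: its energy stands 8.4 kcal/mol above the minimum at the product end of the path. The step has a -10.5 kcal/mol reaction energy in electronic energy between the minima at the two ends of the path at B3LYP-D3(BJ)/ma-def2-SVP (with p functions on hydrogen) in a conductor-like polarizable continuum model of acetonitrile.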